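Student: When formaldehyde meets this methylated nitrogen compound, how does a methyl group end up on the oxygen, and how high is the climb?

Tutor: Start with what the drawings show. One partner is `[O:1]=[CH2:3]`, a carbonyl group whose carbon C3 bears only hydrogens. The other is `NO[NH:6][CH3:9]`. Its nitrogen N6 carries one hydrogen, the methyl carbon C9 and an oxygen, and that oxygen in turn holds an amino group. In the product `NO[NH:6][CH2:3][O:1][CH3:9]` the nitrogen is joined to C3, and the methyl group sits on O1. So C3-N6 forms, C9-O1 forms, and C9-N6 breaks. C3-O1 drops to a single bond. The reacting atoms N6, C3, O1 and C9 make up a ring of four atoms at the transition state.

Now to what one would expect from the structures alone. The forecaster reasoned that a methyl carbon passed round so small a ring could not take the linear arrangement that a displacement at saturated carbon prefers. It reasoned that this awkward geometry would be the main cost, and it expected a barrier above that of a simple addition. The forecaster thought that the electrophilic carbonyl carbon would let the addition of N6 run ahead of the methyl shift. In the forecaster's view the oxygen would stay distant from the methyl carbon until the bond from methyl to nitrogen had stretched, so that bond should give way before the bond to oxygen develops. The forecaster concluded that the saddle point should sit late, and that the path should look like addition followed by migration over one saddle point.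

Now walk the path itself. Two conventions are needed for that: unless something else is named, an energy here is an electronic energy at B3LYP-D3(BJ)/def2-SVP in the gas phase, and a barrier is counted from the complex of the two partners, and bond orders are Wiberg bond orders in the IAO basis. Look at the distance between nitrogen and carbonyl carbon, and at where the methyl group stands: 1% into the stretch of the path in which the bonds change, the electronic energy at B3LYP-D3(BJ)/def2-SVP in the gas phase stands at 4.5 kcal/mol above the complex of the two partners; C3-N6 is 2.22 Å long (bond order 0.20), C9-O1 is 3.04 Å long (0.00), C9-N6 is 1.45 Å long (1.02).

Next, keep your eye on the methyl carbon and its two possible partners at the top of the profile: 75% into that stretch the energy stands at 62.3 kcal/mol; C3-N6 is 1.50 Å long (bond order 0.89), C9-O1 is 2.11 Å long (0.42), C9-N6 is 2.06 Å long (0.45). On where the saddle point lies, the blind forecast that the transition state would be late holds: judged by how far the bond changes have come, the transition state is late.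

How high is that top? The path's own level yields a 62.3 kcal/mol barrier in electronic energy above the complex of the two partners at B3LYP-D3(BJ)/def2-SVP in the gas phase. A second functional on the same geometries returns a 64.1 kcal/mol barrier in electronic energy above the complex of the two partners at ωB97M-V/def2-TZVP//B3LYP-D3(BJ)/def2-SVP in the gas phase. The blind forecast of 50.0 kcal/mol for the barrier in electronic energy above the complex of the two partners at B3LYP-D3(BJ)/def2-SVP in the gas phase came out 12.3 kcal/mol too low.

Do the bonds change one after the other? For the nitrogen's new bond and the oxygen's new bond, along the path C3-N6 changes before C9-O1. For the two bonds at nitrogen, along the path C9-N6 lags behind C3-N6. That leaves the two bonds of the methyl carbon: the blind forecast that C9-N6 would change before C9-O1 along the path has the numbers leaning its way: they put C9-N6 ahead, though not by enough on every measure for a firm call. As to the overall form of the profile, the forecast that the path would run in two stages does not hold: the path has a single stage.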